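`C[C:7](/[N:8]=[C:3](\C)N)=[CH:4]/N`

Student: If a paper quotes a barrier for this ring closure, how much does that number depend on the level of theory behind it?

Tutor: Start with the ring of atoms in which the bonds change. At the saddle point the reacting atoms C3, C4, C7 and N8 form a ring of four. Now read the reactant, `C[C:7](/[N:8]=[C:3](\C)N)=[CH:4]/N`. C7 carries a methyl group, is double-bonded to C4 and single-bonded to N8. N8 is double-bonded to C3, and C3 bears a methyl group and an amino group. C4 carries an amino group of its own. C3 and C4 are the two ends of this chain of four atoms, and in the reactant they are not bonded.

In the product, `C[C:7]1=[N:8][C:3](C)(N)[CH:4]1N`, C3-C4 forms as a new single bond. C7-C4 drops to a single bond, C7-N8 rises to a double bond, and C3-N8 drops to a single bond. So one step closes the chain and moves the double bond to a new place between C7 and N8.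

The saddle point and the minima on both sides of it were optimised at B3LYP-D3(BJ)/def2-SVP. Each other level is a single point on those structures. That leaves three questions. How high is the climb from the open chain? What does each of the other levels make of it? And what does each level give for the energy of the closed product against the open chain?

Before any energy, the convention: energies are given in electronic energy at B3LYP-D3(BJ)/def2-SVP in the gas phase, unless something else is named, and a barrier is counted from the minimum at the reactant end of the path.

For the climb, keeping the structures of the saddle point and of the minima on both sides as B3LYP-D3(BJ)/def2-SVP gave them, the barrier in electronic energy above the minimum at the reactant end of the path in the gas phase is 47.2 kcal/mol at B3LYP-D3(BJ)/def2-SVP, 47.5 kcal/mol at B3LYP/def2-SVP, 48.4 kcal/mol at M06-2X/def2-TZVP and 46.4 kcal/mol at ωB97M-V/def2-TZVP.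

Now the reaction energies, taken in the same order of levels. At the geometry's own level the calculation gives a 17.5 kcal/mol reaction energy in electronic energy between the minima at the two ends of the path at B3LYP-D3(BJ)/def2-SVP in the gas phase. Next comes a 17.2 kcal/mol reaction energy in electronic energy between the minima at the two ends of the path at B3LYP/def2-SVP//B3LYP-D3(BJ)/def2-SVP in the gas phase. Then the calculation gives a 14.3 kcal/mol reaction energy in electronic energy between the minima at the two ends of the path at M06-2X/def2-TZVP//B3LYP-D3(BJ)/def2-SVP in the gas phase. The fourth value is an 11.2 kcal/mol reaction energy in electronic energy between the minima at the two ends of the path at ωB97M-V/def2-TZVP//B3LYP-D3(BJ)/def2-SVP in the gas phase.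

Now back to your question about the barrier, level by level against the geometry's own. According to the calculation, going from B3LYP-D3(BJ)/def2-SVP to B3LYP/def2-SVP//B3LYP-D3(BJ)/def2-SVP, in electronic energy in the gas phase, moves the barrier, counted from the minimum at the reactant end of the path, by 0.3 kcal/mol, which counts as about the same. For the next level, going from B3LYP-D3(BJ)/def2-SVP to M06-2X/def2-TZVP//B3LYP-D3(BJ)/def2-SVP, in electronic energy in the gas phase, raises the barrier, counted from the minimum at the reactant end of the path, by 1.2 kcal/mol. And for the remaining one, going from B3LYP-D3(BJ)/def2-SVP to ωB97M-V/def2-TZVP//B3LYP-D3(BJ)/def2-SVP, in electronic energy in the gas phase, moves the barrier, counted from the minimum at the reactant end of the path, by 0.8 kcal/mol, which counts as about the same.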